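`C=C[CH:9]=[CH2:3].C#[C:7][CH:2](C)[OH:1]`

Which bonds have to be made and broken among O1, C2, C3, H1, C7 and C9 is read from the reaction as drawn: `C=C[CH:9]=[CH2:3].C#[C:7][CH:2](C)[OH:1]>>C[CH:2]=[O:1].C#[C:7][CH:9](C=C)[CH3:3]`. A class here gathers steps in which the same bonds change; in this step a carbon-carbon bond forms, a carbon-hydrogen bond forms, a carbon-carbon bond breaks, a hydrogen-oxygen bond breaks, a carbon-oxygen single bond becomes a double bond and a carbon-carbon double bond becomes a single bond; its fellow members are steps that start from two molecules, from a public data set, recomputed here. In the steps of one class the same bonds change and the same ones share an atom; the members have at most 10 non-hydrogen atoms.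

One molecule is butadiene, a chain of four carbons with two double bonds: C3 is a terminal methylene carbon, and its double-bond partner C9 is an inner carbon bearing one hydrogen and the vinyl group. The other is a secondary alcohol with a carbon-carbon triple bond: C2 carries the hydroxyl oxygen O1, a methyl group, one hydrogen and C7, the inner carbon of a terminal ethynyl group, and O1 bears H1. The hydrogen H1 changes partner: O1-H1 breaks and H1-C3 forms. The ethynyl group changes partner as well: C2-C7 breaks and C7-C9 forms. C2-O1 rises to a double bond, and C9-C3 drops to a single bond. At the saddle point the reacting atoms form a ring of six atoms: O1, H1, C3, C9, C7 and C2. The products are two molecules: acetaldehyde, in which C2 bears O1 by a double bond, and a hydrocarbon in which C9 bears the ethynyl group through the new C7-C9 bond and C3 is a methyl group through the new H1-C3 bond.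

The two barriers told here count from the separated molecules; in this class two molecules meet at the saddle point; all at B3LYP-D3(BJ)/def2-SVP in the gas phase, the geometries and harmonic frequencies too. A barrier with zero-point energy is the electronic barrier plus the change in the energy that vibrations retain at absolute zero. For this step the calculation gives 50.4 kcal/mol in electronic energy and 47.9 kcal/mol with zero-point energy: its correction is -2.5 kcal/mol. Over 67 counted steps of the class: a median correction of -2.2 kcal/mol, -3.3 kcal/mol to -1.3 kcal/mol for four in five; this step's correction lies inside that range. The rule to carry over: electronic barrier less 2.2 kcal/mol gives the barrier with zero-point energy, within 1.1 kcal/mol for at least four in five counted steps. Checked on this step itself: 48.2 kcal/mol from the rule, 47.9 kcal/mol from the calculation, a distance of 0.3 kcal/mol, inside the margin. On the same geometries the more reliable ωB97M-V/def2-TZVP gives this step an electronic barrier of 62.6 kcal/mol.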